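The forecaster could see the structures and which bonds change, and it could see no number of the calculation. This is what it had in front of it: `c1c(O[C@H](C(O)=O)Cc2cc[c:4]([cH:8][cH:9]2)Oc2ccccc2)ccc(Cl)c1.[CH3:1]>>c1cc(ccc1)O[C:4]1[C@H:8]([CH:9]C(=CC=1)C[C@H](Oc1ccc(Cl)cc1)C(O)=O)[CH3:1]`. The methyl carbon C1 meets the ring carbon C8, and C8-C1 is the bond that forms. C8 sits between C9 and C4, and C4 bears the phenoxy oxygen. In the drawn product C8 carries the methyl group and C9 carries the unpaired electron.

In kind, the step is an addition of a small carbon radical to a carbon of a six-membered aromatic ring.

The forecaster reasoned that the attacked ring would give up its aromatic character and that a strong new carbon-carbon bond would more than pay for that. It reasoned that such a step should release energy, so the forming bond should remain long at the saddle point. It judged the methyl radical nearly neutral in polarity, so polar effects should be small. It expected slight help from the lone pair of the phenoxy oxygen, since C4 should carry spin in the adduct. It expected that help to be limited because the lone pair would be shared with the other phenyl ring. The forecaster thought that attack beside this group would cost a little. It expected the side chain to have almost no direct effect on C8. The acid and chlorophenoxy groups should matter only weakly. The forecaster concluded that the barrier should sit close to that of methyl addition to plain benzene, or slightly below it. It expected a C8-C1 length typical of methyl additions to aromatic rings.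

Now the calculation. Energies and coordinates were obtained with the neural network potential OrbMol v2. One convention for everything below: counting starts at the separated molecules, in gas-phase electronic energy.

The height comes first: this step has a barrier of 7.1 kcal/mol. On that height, the blind forecast of 7.0 kcal/mol for the barrier proved 0.1 kcal/mol too low. For the step as a whole, the calculation returns a reaction energy of -17.8 kcal/mol, between the separated, relaxed molecules of the two sides. The path began from a single starting conformer.

Next, the two ring bonds at C8, picture by picture. The reactant has a C9-C8 separation of 1.39 Å at the reactant end of the path and a C8-C4 distance of 1.39 Å at the reactant end. The transition state has C9-C8 of length 1.41 Å at the saddle and a C8-C4 distance of 1.41 Å in the transition structure. The product has C9-C8 at 1.50 Å at the product end of the path and a C8-C4 distance of 1.50 Å at the product end.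

That leaves the new bond. The product shows a C8-C1 distance of 1.54 Å at the end of the path. The saddle point shows C8-C1 at 2.18 Å at the transition state. The forecast of 2.30 Å for C8-C1 was 0.12 Å too long. The potential was built to copy ωB97M-V with def2-TZVPD. To match DFT on similar steps, the energy of the separated reactants was raised by four tenths of a kcal/mol.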